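The bonds to be broken in `C[Si](C)(C)[C:7]1=[CH:2][CH2:6][C:8](=O)[O:9][C@@H:4]1C>>C[Si](C)(C)/[C:7](=[CH:4]/C)[CH:2]=[CH2:6].O=[C:8]=[O:9]` are C6-C8 and C4-O9. No bond forms between atoms that were apart. The remaining changes are changes of order: C2-C7 drops to a single bond, C6-C2 rises to a double bond, C7-C4 rises to a double bond, and O9-C8 gains double-bond character. The six-membered ring of the reactant carries the trimethylsilyl group on C7 and a methyl group on C4, and C8 is the carbonyl carbon of the ester group. C8 and O9 leave as carbon dioxide, while C6, C2, C7 and C4 end up as the diene. The step drawn here, read from left to right, is a retro-hetero-Diels-Alder loss of carbon dioxide from a 3,6-dihydro-2-pyranone to a diene.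

The structures leave two questions open. How high does the saddle point lie above the reactant, and how far does that number depend on the level at which the energy is taken? The saddle point and the minima on both sides were optimised at B3LYP-D3(BJ)/def2-SVP in gas phase. Unless something else is named, an energy here is an electronic energy at B3LYP-D3(BJ)/def2-SVP in the gas phase, and a barrier is counted from the reactant at its lowest located minimum. The calculation gives a barrier of 42.5 kcal/mol in electronic energy above the reactant at its lowest located minimum at B3LYP-D3(BJ)/def2-SVP in the gas phase. For the overall step it finds an 8.0 kcal/mol reaction energy in electronic energy between the separate, relaxed molecules of the two sides at B3LYP-D3(BJ)/def2-SVP in the gas phase.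

Every other level below is a single point on those optimised structures. The first of them brings a barrier of 42.6 kcal/mol in electronic energy above the reactant at its lowest located minimum at B3LYP/6-31G(d)//B3LYP-D3(BJ)/def2-SVP in the gas phase. Its counterpart for the overall step is a 4.0 kcal/mol reaction energy in electronic energy between the separate, relaxed molecules of the two sides at B3LYP/6-31G(d)//B3LYP-D3(BJ)/def2-SVP in the gas phase. Set against B3LYP-D3(BJ)/def2-SVP, B3LYP/6-31G(d)//B3LYP-D3(BJ)/def2-SVP moves the barrier, counted from the reactant at its lowest located minimum, by 0.1 kcal/mol, which counts as about the same, both in electronic energy in the gas phase. The next single point has another basis set and shows a barrier of 43.2 kcal/mol in electronic energy above the reactant at its lowest located minimum at B3LYP/def2-SVP//B3LYP-D3(BJ)/def2-SVP in the gas phase. Beside that barrier stands a 2.9 kcal/mol reaction energy in electronic energy between the separate, relaxed molecules of the two sides at B3LYP/def2-SVP//B3LYP-D3(BJ)/def2-SVP in the gas phase. Set against B3LYP-D3(BJ)/def2-SVP, B3LYP/def2-SVP//B3LYP-D3(BJ)/def2-SVP moves the barrier, counted from the reactant at its lowest located minimum, by 0.6 kcal/mol, which counts as about the same, both in electronic energy in the gas phase.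

What do the two remaining levels give for the barrier and for the reaction energy? Another functional enters here, first with the basis set of the geometry's own level. This single point yields a barrier of 50.5 kcal/mol in electronic energy above the reactant at its lowest located minimum at ωB97X-D/def2-SVP//B3LYP-D3(BJ)/def2-SVP in the gas phase. The overall step then comes out with an 11.3 kcal/mol reaction energy in electronic energy between the separate, relaxed molecules of the two sides at ωB97X-D/def2-SVP//B3LYP-D3(BJ)/def2-SVP in the gas phase. Set against B3LYP-D3(BJ)/def2-SVP, ωB97X-D/def2-SVP//B3LYP-D3(BJ)/def2-SVP raises the barrier, counted from the reactant at its lowest located minimum, by 7.9 kcal/mol, both in electronic energy in the gas phase. The final single point keeps this functional and changes the basis set, and it yields a barrier of 47.7 kcal/mol in electronic energy above the reactant at its lowest located minimum at ωB97X-D/def2-TZVP//B3LYP-D3(BJ)/def2-SVP in the gas phase. For the overall step it has a 5.4 kcal/mol reaction energy in electronic energy between the separate, relaxed molecules of the two sides at ωB97X-D/def2-TZVP//B3LYP-D3(BJ)/def2-SVP in the gas phase. Set against B3LYP-D3(BJ)/def2-SVP, ωB97X-D/def2-TZVP//B3LYP-D3(BJ)/def2-SVP raises the barrier, counted from the reactant at its lowest located minimum, by 5.2 kcal/mol, both in electronic energy in the gas phase.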